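What could the forecaster see? It had the drawn structures and the bonds that change in view, and it could see no energy and no distance. Here is the step as it stands on paper: `COc1cc(-c2cc3c(C(=O)O)ccc(C(=O)O)c3[n:1]c2)c(OC)nn1.Fc1ccc([CH2:8][Br:9])cc1>>COc1cc(-c2cc3c(C(=O)O)ccc(C(=O)O)c3[n+:1]([CH2:8]c3ccc(F)cc3)c2)c(OC)nn1.[Br-:9]`. In kind, the step is a displacement of halide from an alkyl halide by a pyridine-type ring nitrogen.

What can be read off that drawing? In the substrate N1 is a ring nitrogen, and in the fluorobenzyl bromide C8 carries Br9. On the right-hand side N1-C8 is a new bond, C8-Br9 is lost, and N1 bears a positive charge beside a bromide anion.

Everything else had to be reasoned. The forecaster reasoned that nothing would stabilise the separation of charge growing between two neutral molecules. It thought the benzylic position and the bromide leaving group should help somewhat. Against this, the forecaster judged N1 to be a weak nucleophile. It argued that the acid group next to N1 would obstruct the approach to C8. The acid groups and the diazine substituent should also reduce the basicity of N1. The forecaster assumed that bringing two molecules together at one atmosphere would add a further cost in free energy. It expected a late transition state with much of the charge transfer done. The carbon-bromine bond should be stretched beyond its normal length. N1-C8 should be fairly advanced, and the acid group next to N1 should keep it somewhat long.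

What is the barrier, then? Counting starts at the separated molecules, with gas-phase free energy (Grimme's treatment of low modes, at 298 K and 1 atm), unless said otherwise. The source of both energies and geometries is OrbMol v2 (a neural network potential). The climb comes out as a 37.3 kcal/mol barrier. The blind forecast of 37.0 kcal/mol for the barrier lies 0.3 kcal/mol under the calculated value. The path started from a single initial conformer.

What has to be known next is where the reacting atoms stand. Wiberg bond orders and charges are those of GFN2-xTB. Take the forming bond. The product has N1-C8 at 1.51 Å at the product end of the path. The saddle point has N1-C8 of length 2.00 Å at the saddle. The forecast of 2.05 Å for N1-C8 is 0.05 Å longer than the calculated value.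

How much bonding do such distances carry? The optimised saddle point shows a bond order of 0.37 for N1-C8 and a bond order of 0.37 for C8-Br9. And what angle do the three reacting atoms make? The calculation yields an angle N1-C8-Br9 of 157° at the transition state.

The breaking bond remains to be measured. The reactant has C8-Br9 of length 1.97 Å at the path's reactant end. The saddle point has C8-Br9 of length 2.71 Å in the transition structure. The forecast of 2.55 Å for C8-Br9 is 0.16 Å shorter than the calculated value. The potential imitates ωB97M-V with def2-TZVPD.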